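`COc1ccccc1C[S:5]C.[CH3:9][Br:7]`

Let us begin with what the drawing hands us. On the left we have a sulfur, S5, with two carbon neighbours: a methyl group and a benzylic methylene. That methylene sits on a six-membered ring, and the ring carbon next to it bears a methoxy group. The other molecule is a single carbon, C9, carrying three hydrogens and Br7.

Here is the step as we write it: `COc1ccccc1C[S:5]C.[CH3:9][Br:7]>>COc1ccccc1C[S@@+:5](C)[CH3:9].[Br-:7]`. As drawn, from left to right, this step is a bimolecular alkylation of a sulfide by an alkyl halide to a sulfonium salt. Reading across the arrow, S5-C9 forms and C9-Br7 breaks. S5 goes from two carbon neighbours to three and takes a formal positive charge, and Br7 leaves with a formal negative charge.

What would someone have said from these structures alone? The forecaster reasoned that the two bonds would change together, coupled in one motion of the methyl carbon through its hydrogens. It expected a central transition state. It also expected no intermediate, so that the path would run in a single stage through one transition state. The forecaster reasoned that a sulfur lone pair would need a costlier climb than an amine's, and it thought that sulfur's polarizability would ease that climb.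

Now we walk the path from the reactant end. One convention for the whiteboard: what follows is electronic energy at B3LYP-D3(BJ)/ma-def2-SVP (with p functions on hydrogen) in a conductor-like polarizable continuum model of acetonitrile wherever nothing else is named, with each barrier counted from the complex of the two partners; the geometries were optimised in that medium too. Bond orders are Wiberg bond orders in the IAO basis and charges are IAO charges. We put a finger on S5, C9 and Br7: at 5% of the stretch of the path in which the bonds change the electronic energy at B3LYP-D3(BJ)/ma-def2-SVP (with p functions on hydrogen) in a conductor-like polarizable continuum model of acetonitrile is 4.8 kcal/mol above the complex of the two partners, with S5-C9 at 2.87 Å (bond order 0.06), C9-Br7 at 2.04 Å (0.91).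

Where does the transition state lie on this stretch? The transition state comes at 47% of the stretch of the path in which the bonds change. The blind forecast that the transition state would be central holds: the two forming and breaking bonds have made 46% of their change in bond order at the transition state, on average: by that measure (under 40% early, over 60% late) it is central; where it lies on the way, in per cent of the stretch, is another measure. Turning to the sequence, the blind forecast that the two bonds would change together along the path is left without a verdict here.

How high is the barrier? The calculation gives a barrier in electronic energy above the complex of the two partners at ωB97M-V/def2-TZVP//B3LYP-D3(BJ)/ma-def2-SVP (with p functions on hydrogen) in a conductor-like polarizable continuum model of acetonitrile that comes to 19.3 kcal/mol. The path's own energies give a barrier in electronic energy above the complex of the two partners at B3LYP-D3(BJ)/ma-def2-SVP (with p functions on hydrogen) in a conductor-like polarizable continuum model of acetonitrile that comes to 14.0 kcal/mol. The blind forecast of 20.0 kcal/mol for the barrier in electronic energy above the complex of the two partners at B3LYP-D3(BJ)/ma-def2-SVP (with p functions on hydrogen) in a conductor-like polarizable continuum model of acetonitrile lies 6.0 kcal/mol over the calculated value. For the shape of the profile, the blind forecast that the path would run in one stage holds: along the path the bonds change in one stage.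

We put the finger back on S5, C9 and Br7: at 73% of the stretch of the path in which the bonds change the electronic energy at B3LYP-D3(BJ)/ma-def2-SVP (with p functions on hydrogen) in a conductor-like polarizable continuum model of acetonitrile is 7.9 kcal/mol above the complex of the two partners, with S5-C9 at 2.16 Å (bond order 0.73), C9-Br7 at 2.70 Å (0.19). The point at 73% of that stretch is not the path's end: its energy stands 17.5 kcal/mol above the minimum at the product end of the path. The whole path carries a reaction energy of -9.6 kcal/mol in electronic energy between the minima at the two ends of the path at B3LYP-D3(BJ)/ma-def2-SVP (with p functions on hydrogen) in a conductor-like polarizable continuum model of acetonitrile.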